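Question: for the step `CC1([CH3:8])NC[C:9]1=[O:2]>>C[C@@]12NC[C@:9]1([OH:2])[CH2:8]2`, how high is the barrier, how long are the changing bonds at the transition state, and where on the path does that transition state lie?

The forecaster could see the two drawn structures, the list of bonds that change, and the level and medium asked for; it saw no computed energy, length or bond order. In the reactant `CC1([CH3:8])NC[C:9]1=[O:2]` a ring of four atoms carries a carbonyl group at C9, and the neighbouring ring carbon bears two methyl groups, one of them C8. In the product `C[C@]12[CH2:8][C@@:9]1([OH:2])CN2` the former H8 stands on O2. C8-H8 breaks. O2-H8 forms. C8-C9 forms, so a ring of three atoms is fused onto the ring of four. C9-O2 drops to a single bond. The reacting atoms C8, H8, O2 and C9 make up a ring of four atoms at the transition state.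

The forecaster reasoned that passing a hydrogen from carbon to oxygen across four centres should be costly, with poor overlap expected between the methyl carbon-hydrogen bond and the carbonyl pi system. It reasoned further that the fused bicyclic product should lie high in energy. A barrier above that of ordinary organic steps was therefore expected. The forecaster inferred that the transition state should look like the product, and it guessed a late position. The hydrogen was expected to be largely handed over to oxygen, with its new bond stretched only somewhat beyond the final value. The new carbon-carbon contact was expected to be inside van der Waals distance, though it should be longer than a finished bond.

Now the calculation, beginning with geometry. The optimised saddle point has a single imaginary frequency of 2149i cm-1. The new carbon-carbon bond comes out with C8-C9 measuring 1.75 Å at the transition state, to be set beside C8-C9 measuring 1.51 Å at the product end of the path. The blind forecast of 1.98 Å for C8-C9 at the transition state was 0.23 Å too long. The bond from oxygen to hydrogen is found with O2-H8 measuring 1.32 Å, against O2-H8 measuring 0.97 Å at the product end of the path. For this length, the blind forecast of 1.25 Å for O2-H8 at the transition state was 0.07 Å too short, which counts as a hit. The bond that breaks shows C8-H8 measuring 1.46 Å, beside C8-H8 measuring 1.10 Å at the reactant end of the path.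

How far have the bonds come? A word on terms: by bond order is meant the Wiberg bond order in the IAO basis, by charge the IAO charge, at B3LYP-D3(BJ)/def2-SVP. In the calculation C8-C9 has made 52% of its change in bond order at the transition state, and O2-H8 has made 32% of its change in bond order. By this measure, the hydrogen's new bond to oxygen is less far along than the forecaster expected. For the breaking bond, C8-H8 has made 69% of its change in bond order. Over all of them, the three forming and breaking bonds have made 51% of their change in bond order on average. On the place of the saddle point along the path, the blind forecast that the transition state would be late does not hold: the transition state is central.

Last comes the energy, and here energies are given in electronic energy at ωB97M-V/def2-TZVP//B3LYP-D3(BJ)/def2-SVP in the gas phase, unless something else is named, and a barrier is counted from the minimum at the reactant end of the path. The product end is reached with a reaction energy in electronic energy between the minima at the two ends of the path at ωB97M-V/def2-TZVP//B3LYP-D3(BJ)/def2-SVP in the gas phase that comes to 28.5 kcal/mol. The climb to the saddle point is a 92.7 kcal/mol barrier in electronic energy above the minimum at the reactant end of the path at ωB97M-V/def2-TZVP//B3LYP-D3(BJ)/def2-SVP in the gas phase. Regarding that height, the blind forecast of 82.0 kcal/mol for the barrier in electronic energy above the minimum at the reactant end of the path at ωB97M-V/def2-TZVP//B3LYP-D3(BJ)/def2-SVP in the gas phase was 10.7 kcal/mol too low.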